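I start with the two molecules as drawn. One is `O=C[CH:6]=[CH2:1]`. Its C6 carries an aldehyde group, and C1 is a terminal methylene end. The other is `C=[CH:8][CH3:5]`. Its C8 is the middle carbon, tied to a methylene end by a double bond, and it holds H8. Next to it sits C5, a methyl carbon, which holds H5.

Now the products, `C=[C:8]=[CH2:5]` and `O=C[CH2:6][CH3:1]`. Two hydrogens have changed molecules. C8-H8 breaks and H8-C6 forms. C5-H5 breaks and H5-C1 forms. C5-C8 rises to a double bond. C6-C1 drops to a single bond. I commit to that list of six bonds.

Next, the shape at the saddle point. I count the reacting atoms: C8, H8, C6, C1, H5, C5. They form a ring of six atoms at the transition state.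

The saddle point and the minima on both sides were optimised at B3LYP-D3(BJ)/def2-SVP. Every other level is a single point on those structures.

What is open? How high is the climb from the separated molecules? What does the dispersion term do to it? What does a change of level do to it?

I need a convention before any energy: energies are given in electronic energy at B3LYP-D3(BJ)/def2-SVP in the gas phase, unless something else is named, and a barrier is counted from the separated molecules.

Shifts come before barriers. I take the dispersion term to begin with, and the calculation finds that at B3LYP-D3(BJ)/def2-SVP, in electronic energy, the D3(BJ) dispersion term lowers the barrier, counted from the separated molecules, by 4.9 kcal/mol.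

Then the other level: in electronic energy in the gas phase, the change from B3LYP-D3(BJ)/def2-SVP to M06-2X/def2-TZVP//B3LYP-D3(BJ)/def2-SVP raises the barrier, counted from the separated molecules, by 8.5 kcal/mol.

Now the barriers themselves, level by level: the barrier in electronic energy above the separated molecules in the gas phase, always with the saddle point and the minima on both sides as optimised at B3LYP-D3(BJ)/def2-SVP, comes to 48.4 kcal/mol at B3LYP-D3(BJ)/def2-SVP, 53.3 kcal/mol at B3LYP/def2-SVP and 56.8 kcal/mol at M06-2X/def2-TZVP.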